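Student: What actually changes in this sulfur ring when it opens, and how much does the answer depend on how the step is computed?

Tutor: Start from the groups in the drawing: `C[C:3]1=[CH:4][S:7][C@H:9]1c1cccnc1>>C/[C:3]([CH:4]=[S:7])=[CH:9]\c1cccnc1`. As drawn, from left to right, this step is a four-electron ring opening of a 2H-thiete.

The reactant holds a four-membered ring of one sulfur and three carbons. A methyl group sits on C3, and C4 carries a single hydrogen. C9 carries one hydrogen and a pyridine ring, and it is the one stereocentre drawn in the reactant. S7 bears no substituent; its two neighbours are C4 and C9.

Now read across the arrow. S7-C9 breaks, and that is the one bond lost in the step. The product side joins no new pair of atoms: its new double bonds stand between atoms that were already neighbours. S7-C4 rises to a double bond. C3-C9 rises to a double bond. C4-C3 drops to a single bond.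

The product is an open-chain thioaldehyde, with S7 as the end atom of the chain and C4 as its only neighbour. C9 is a double-bond carbon on this side, bearing its hydrogen and the pyridine ring. C3 has three carbon neighbours: the methyl carbon, C4 and C9.

Electronic energies in the gas phase are used throughout; reaction energies are differences between the reactant and the product, each at its lowest located minimum; one set of geometries, optimised at B3LYP-D3(BJ)/def2-SVP, serves both levels. For this step the calculation gives a reaction energy of -4.8 kcal/mol at M06-2X/def2-TZVP and of -2.6 kcal/mol at ωB97M-V/def2-TZVP: the reaction energy shifts by +2.2 kcal/mol. Over 106 counted steps of this class, the same change of level shifts the reaction energy by +1.4 kcal/mol in the median, by +0.6 kcal/mol to +2.1 kcal/mol in eight of ten; this step, one of those counted, lies over that span. Given a further step of the class, add 1.4 kcal/mol to its reaction energy at M06-2X/def2-TZVP to estimate the one at ωB97M-V/def2-TZVP, give or take 0.8 kcal/mol (how far that span reaches from its median); what the margin covers is the shift's spread among the counted steps, not the error of either level; 0.8 kcal/mol of margin on a median of 1.4 kcal/mol is more than half: what carries to a further step is the direction of the shift more than its size. On this step: -4.8 kcal/mol plus 1.4 kcal/mol gives -3.4 kcal/mol; the value computed at ωB97M-V/def2-TZVP is -2.6 kcal/mol, 0.8 kcal/mol away, inside the margin; without the median shift the two values lie 2.2 kcal/mol apart; a step beyond the span's end nearer the median can still lie inside the margin, which is the span's longer side.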